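Which groups sit at the atoms that react here? You can read them straight off the drawing: `CCC(=O)[C:10]1=[C:1](C)[N:5](C)[C:2](=[O:4])[C:3]1=[O:8]>>CCC(=O)[C:10](/[C:1](C)=[N:5]/C)=[C:3]=[O:8].[C-:2]#[O+:4]`. As drawn, from left to right, this step is a loss of carbon monoxide from a pyrrole-2,3-dione to an imidoylketene. The left side is a single molecule, `CCC(=O)[C:10]1=[C:1](C)[N:5](C)[C:2](=[O:4])[C:3]1=[O:8]`, built on a five-membered ring. Start at N5: it carries a methyl group and stands in the ring between C1 and C2. C2 bears O4 as a carbonyl oxygen, and its ring neighbour C3 bears O8 the same way, which gives you two adjacent carbonyl groups. C3 is bonded to C10, and C10 carries the propanoyl group. C1, doubly bonded to C10, carries a methyl group. What stands on the right? Two molecules: the open-chain `CCC(=O)[C:10](=[C:3]=[O:8])/[C:1](C)=[N:5]/C` and carbon monoxide, `[C-:2]#[O+:4]`. Which bonds are gone? N5-C2 breaks and C2-C3 breaks. C2 leaves with O4, and that pair is drawn with a triple bond, a negative formal charge on C2 and a positive one on O4. Which bonds are new? No new pair of atoms is joined. N5-C1 rises to a double bond, C3-C10 rises to a double bond, and C10-C1 drops to a single bond. C3 now stands between C10 and O8 with a double bond to each. The energies are electronic, in the gas phase; each reaction energy is taken between the separate, relaxed molecules of the two sides; the two levels differ in how the energy is computed, not in the structures: the geometries are those of B3LYP-D3(BJ)/def2-SVP. This step's reaction energy reads 45.1 kcal/mol at B3LYP-D3(BJ)/def2-SVP and 34.0 kcal/mol at ωB97M-V/def2-TZVP: a shift of -11.1 kcal/mol. For this class (226 counted steps), the same change of level shifts the reaction energy by -10.5 kcal/mol in the median, by -11.2 kcal/mol to -9.6 kcal/mol in eight of ten; this step is among those counted and lies inside that span. On a further step of the class, take 10.5 kcal/mol off its reaction energy at B3LYP-D3(BJ)/def2-SVP to estimate the one at ωB97M-V/def2-TZVP, allowing 0.9 kcal/mol, as far as that span reaches from the median; that margin is on the change of level alone. For this step the rule yields 45.1 kcal/mol less 10.5 kcal/mol, that is 34.6 kcal/mol, where ωB97M-V/def2-TZVP gives 34.0 kcal/mol, 0.6 kcal/mol away, inside the margin.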